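How high is the barrier of this step, and which of its numbers deserves the name?

Let us start with the drawing: `C[C@:2]12[CH:10]=[CH:6][C@H:3]([C:8](=O)[O:1]1)[CH:9]=[C:7]2CO>>C[c:2]1[cH:10][cH:6][cH:3][cH:9][c:7]1CO.O=[C:8]=[O:1]`. C2 is a bridgehead that carries a methyl group and is bonded to the ring oxygen O1. C3 is the other bridgehead; it carries a hydrogen and is bonded to the carbonyl carbon C8. The hydroxymethyl group sits on C7, next to C2, and C7 is part of the ring double bond to C9. The other ring double bond joins C6 and C10. C2-O1 and C3-C8 are the two bonds that break.

The step drawn here, read from left to right, is a retro-Diels-Alder loss of carbon dioxide from the bicyclic adduct of a 2-pyrone and an alkyne.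

A forecaster looked at these structures with no calculation to hand. The forecaster reasoned that the departing carbon dioxide and the benzene ring taking shape would bring the barrier below a simple bond-breaking cost. The forecaster reasoned that the substitution at the bridgehead and the stretching of two bonds at once would keep the barrier from falling further. The forecaster expected the reaction to run strongly downhill, trading two sigma bonds of the cage for a benzene ring and a very stable small molecule.

Now to the calculation, and one convention comes first: barriers are counted from the reactant at its lowest located minimum; unless something else is named they are given in electronic energy, in the gas phase, at ωB97M-V/def2-TZVP//B3LYP-D3(BJ)/def2-SVP. For the bare saddle point, the calculation arrives at a barrier of 16.9 kcal/mol in electronic energy above the reactant at its lowest located minimum at ωB97M-V/def2-TZVP//B3LYP-D3(BJ)/def2-SVP in the gas phase. As to the height of this climb, the blind forecast of 24.0 kcal/mol for the barrier in electronic energy above the reactant at its lowest located minimum at ωB97M-V/def2-TZVP//B3LYP-D3(BJ)/def2-SVP in the gas phase was 7.1 kcal/mol too high.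

Here is the part that often puzzles students: one saddle point carries several correct numbers, one for each kind of energy. Zero-point energy comes in next, and we then have a barrier of 15.3 kcal/mol in electronic energy with zero-point energy above the reactant at its lowest located minimum at ωB97M-V/def2-TZVP//B3LYP-D3(BJ)/def2-SVP in the gas phase. Enthalpy brings a barrier of 15.5 kcal/mol in enthalpy above the reactant at its lowest located minimum at ωB97M-V/def2-TZVP//B3LYP-D3(BJ)/def2-SVP in the gas phase.

The next kind of barrier is the height on which a rate constant depends: the step from reactant to transition state with the thermal motion of the molecule counted in. The harmonic treatment yields a barrier of 15.0 kcal/mol in free energy (harmonic, 1 atm) above the reactant at its lowest located minimum at ωB97M-V/def2-TZVP//B3LYP-D3(BJ)/def2-SVP in the gas phase. Treating the low modes after Grimme brings a barrier of 15.0 kcal/mol in free energy (low modes after Grimme, 1 atm) above the reactant at its lowest located minimum at ωB97M-V/def2-TZVP//B3LYP-D3(BJ)/def2-SVP in the gas phase. The change of standard state completes the series with a barrier of 15.0 kcal/mol in free energy (low modes after Grimme, 1 M) above the reactant at its lowest located minimum at ωB97M-V/def2-TZVP//B3LYP-D3(BJ)/def2-SVP in the gas phase.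

What remains is where the step leads. The path closes with a reaction energy in electronic energy between the minima at the two ends of the path at ωB97M-V/def2-TZVP//B3LYP-D3(BJ)/def2-SVP in the gas phase that comes to -44.8 kcal/mol. Its two ends also carry a reaction energy in electronic energy between the minima at the two ends of the path at B3LYP-D3(BJ)/def2-SVP in the gas phase that comes to -51.9 kcal/mol. The separated molecules have a reaction energy in electronic energy between the separate, relaxed molecules of the two sides at ωB97M-V/def2-TZVP//B3LYP-D3(BJ)/def2-SVP in the gas phase that comes to -40.6 kcal/mol. The blind forecast of -48.0 kcal/mol for the reaction energy in electronic energy between the separate, relaxed molecules of the two sides at ωB97M-V/def2-TZVP//B3LYP-D3(BJ)/def2-SVP in the gas phase was 7.4 kcal/mol too low.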